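Bonds to make and break in `C[C:4](C)=[N:7][CH2:6][CH:9]=O>>C[C:4](C)([N:7]=[CH2:6])[CH:9]=O`: C4-C9 forms and C6-C9 breaks. The steps of its class are taken from two public data sets and computed anew: those in which the same pattern of bonds between the same elements forms, breaks and changes in order. The reactant, `C[C:4](C)=[N:7][CH2:6][CH:9]=O`, is an open-chain imine with an aldehyde on the side chain at nitrogen. C4 is the imine carbon: it carries two methyl groups and a double bond to N7, and it has no hydrogen. N7 has no hydrogen either, and its other neighbour is C6, a methylene carbon. C6 is bonded to C9, the carbon of the formyl group, which holds one hydrogen and a double bond to oxygen. Reading along the chain gives C4, N7, C6, C9, with N7 standing between the two carbons that matter for the formyl group. The two methyl groups and the formyl oxygen stand outside the list of changing bonds. Five carbons, one nitrogen and one oxygen are there on both sides, so the step is an isomerisation, and neither structure carries a formal charge.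

Four bonds change. The formyl group leaves C6 as C6-C9 breaks, and it arrives on C4 as the new bond C4-C9. C9 keeps its hydrogen and its oxygen throughout. Across nitrogen, C4-N7 drops to a single bond and C6-N7 rises to a double bond. No hydrogen changes its place. At the saddle point the reacting atoms C4, N7, C6 and C9 form a ring of four atoms. New in the product, `[CH2:6]=[N:7][C:4](C)(C)[CH:9]=O`, is a carbon with four carbon or nitrogen neighbours: C4 now bears two methyl groups, the formyl group and a single bond to N7, while C6 is a terminal methylene end, double-bonded to N7.

On geometries from B3LYP-D3(BJ)/def2-SVP throughout: electronic energies in the gas phase, with barriers from the minimum at the reactant end of the path. -1.3 kcal/mol: by so much this step's barrier moves from B3LYP/def2-SVP, 69.3 kcal/mol, to B3LYP-D3(BJ)/def2-SVP, 68.0 kcal/mol. In its class, 135 steps computed alike, the same change comes to -0.6 kcal/mol in the median and to between -1.4 kcal/mol and +0.3 kcal/mol in eight of ten: this step lies inside that span. What to allow for on a next step of this class computed alike: 0.9 kcal/mol around the barrier at B3LYP/def2-SVP with the class's median added, as in eight of ten or more of these steps. On this step itself 69.3 kcal/mol with the median added gives 68.7 kcal/mol, 0.7 kcal/mol from the 68.0 kcal/mol at B3LYP-D3(BJ)/def2-SVP: within that allowance; taken as it is, the barrier at B3LYP/def2-SVP misses that at B3LYP-D3(BJ)/def2-SVP by 1.3 kcal/mol; this step is one of the 135 steps counted.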